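The bonds that have to be made and broken stand in the labelled reaction `C/[N:4]=[CH:7]/[CH:1]=[CH:6]\[O:2][C:3](=O)c1cccc([N+](=O)[O-])c1>>C[N:4](/[CH:7]=[CH:1]\[CH:6]=[O:2])[C:3](=O)c1cccc([N+](=O)[O-])c1`. The step drawn here, read from left to right, is a 1,5-shift of an acyl group from oxygen to nitrogen. N4-C3 is the bond to be made and O2-C3 the bond to be broken, and four further bonds change their order along the chain that links N4 to O2.

The reactant holds an imine and an enol ester in one open chain. Its nitrogen N4 bears a methyl group and is double-bonded to C7. C7 carries one hydrogen and is joined by a single bond to C1, which carries one hydrogen and is double-bonded to C6. C6 carries one hydrogen and the oxygen O2. As drawn, C7 and O2 stand cis across the double bond between C1 and C6, and the methyl group and C1 stand trans across the double bond between N4 and C7. O2 is bonded to the acyl carbon C3, which bears a carbonyl oxygen and a benzene ring. That ring has a nitro group meta to the ring carbon attached to C3.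

In the step, N4-C3 forms and O2-C3 breaks. C7-C1 rises to a double bond and C6-O2 rises to a double bond, while N4-C7 drops to a single bond and C1-C6 drops to a single bond. The product is a tertiary amide and an aldehyde: N4 now bears the methyl group, C3 and C7 through three single bonds, and C6 is an aldehyde carbon with O2 as its carbonyl oxygen. N4 and C6 stand cis across the new double bond between C7 and C1.

Counted from the reactant at its lowest located minimum: electronic energies, gas phase, geometries from B3LYP-D3(BJ)/def2-SVP throughout. 14.4 kcal/mol at B3LYP/def2-SVP, 11.5 kcal/mol at B3LYP-D3(BJ)/def2-SVP: this step's barrier moves by -2.9 kcal/mol between the two. The 96 steps of its class computed alike show -2.5 kcal/mol in the median for that change, eight of ten between -4.8 kcal/mol and -0.6 kcal/mol: this step lies inside that span. A next step of this class computed alike: its barrier at B3LYP/def2-SVP plus the class's median, give or take 2.3 kcal/mol, is what to expect at B3LYP-D3(BJ)/def2-SVP: it held in eight of ten or more of these steps. This step's own sum, 11.9 kcal/mol, misses its barrier at B3LYP-D3(BJ)/def2-SVP by 0.4 kcal/mol: within the allowance; without the median added the miss is 2.9 kcal/mol; this step is itself among the 96 steps counted.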